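Here is the step on the board today: `Cc1[nH]c(/C=C2\C(=O)Nc3ccc(F)cc32)c(C)c1NC(=O)C[N@H+:10](C1CCCC1)[C@:5](C)(Oc1ccccc1)[O-:9].[nH:6]1[c:2](cccc1)=[O:1]>>c1c(O[C@@:5]([OH:9])(C)[N:10](CC(=O)Nc2c(c([nH]c2C)/C=C2\C(Nc3c2cc(cc3)F)=O)C)C2CCCC2)cccc1.[n:6]1[c:2](cccc1)[OH:1]`

Shown these structures, the forecaster thought that the charge-separated adduct should be a high-energy form in the gas phase. As drawn, the step is a proton relay via 2-pyridone that turns a zwitterionic tetrahedral adduct into the neutral one.

Start with what you can read off the drawing. In the substrate, C5 carries a methyl group, a phenoxy group, O9 and N10. O9 bears the negative charge. N10 bears the positive charge, and it carries H10, a cyclopentyl group and a methylene that links it to an amide. In the pyridone, H6 sits on N6, and O1 is double-bonded to C2. Which bonds must change? Two bonds form, O9-H6 and H10-O1. Two bonds break, N10-H10 and N6-H6. In the products, O9 carries the former H6, O1 carries the former H10, and N10 is a neutral nitrogen.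

What would you forecast from that alone? The forecaster reasoned that O9 should be a very strong base and that N10 should be a fairly acidic ammonium centre. It reasoned that charge neutralisation should more than pay for tautomerising the pyridone, so both transfers should run downhill. The forecaster assumed that the partners would lie close and would need little reorganisation. The forecaster concluded that the barrier should be low. It expected some remaining cost from tightening the relay and from the pyridone beginning to lose its amide-like character. It judged that zero-point loss in the stretching modes should lower the effective barrier.

And the two protons? The forecaster reasoned that the alkoxide should be the driving force, so H6 should be the proton further along at the saddle point. The forecaster expected N6-H6 to be strongly stretched there. It expected N10-H10 to be only moderately elongated because the pyridone oxygen should become strongly basic only once H6 had left.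

Now for the calculation. Behind both energies and geometries stands OrbMol v2 (a neural network potential). Keep this in mind: the scale is gas-phase free energy (low modes after Grimme, at 298 K and 1 atm), from the path's first minimum; in that minimum the molecules form one complex.

For the overall balance you have a reaction energy that comes to -3.1 kcal/mol from one end of the path to the other, the products lying together as one complex. And how large is the barrier? The computation finds a barrier that comes to 1.0 kcal/mol. The blind guess of 3.0 kcal/mol for the barrier proved 2.0 kcal/mol too high. The start is one located arrangement of the partners, in one conformer, which need not be the lowest.

Now look at the transition state itself. How close does each proton stand to its new oxygen? O9-H6 at the saddle point, 1.16 Å, is shorter than H10-O1, 1.45 Å. In the product you find O9-H6 measuring 0.99 Å at the path's product end and an H10-O1 distance of 1.00 Å at the path's end.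

Lengths are one measure, and bond orders are another. A word on the scale: the Wiberg bond orders were taken from GFN2-xTB. For the two new bonds, the transition state has an O9-H6 bond order of 0.50 at the transition state and an H10-O1 bond order of 0.22. For the two bonds that break, you read an N10-H10 bond order of 0.66 and an N6-H6 bond order of 0.36. Two bonds between heavy atoms belong in the same picture: the transition state shows a C5-O9 bond order of 1.15 and an O1-C2 bond order of 1.37.

What about the lengths of the two breaking bonds? Take the ammonium proton. The optimised reactant has N10-H10 at 1.05 Å at the path's start, and the saddle point has N10-H10 at 1.11 Å at the saddle point. The guess of 1.15 Å for N10-H10 came out 0.04 Å too long.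

Then turn to the pyridone. Its reactant geometry has an N6-H6 separation of 1.05 Å at the start of the path, and the saddle point has N6-H6 measuring 1.34 Å at the transition state. The guess of 1.32 Å for N6-H6 was 0.02 Å too short. The potential mimics ωB97M-V in def2-TZVPD. To match DFT on similar steps, the energy of the saddle point was lowered by three tenths of a kcal/mol.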